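Student: When somebody quotes a barrier for this ring fragmentation, how far does the number depend on the level it was taken at?

Tutor: Let us begin with the molecule, `C[N:6]1[C:7](=O)[N:4](O)C[C:9]1=O`. It is a five-membered ring. N6 carries a methyl group and stands between two carbonyl carbons, C7 and C9. N4 carries a hydroxyl group; on one side it is bonded to C7, on the other to a methylene group, and that methylene group leads on to C9.

Now look at the products, `O=[C:9]1C[N:4]1O` and `C[N:6]=[C:7]=O`. To set the methyl isocyanate free, N4-C7 breaks and N6-C9 breaks. N6 and C7 leave as one fragment, and N6-C7 rises to a double bond. What remains is N4, the methylene group and C9. The new bond N4-C9 forms and closes them into a three-membered ring that keeps the hydroxyl group on N4 and the carbonyl oxygen on C9. At the saddle point the reacting atoms N4, C7, N6 and C9 form a ring of four atoms.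

Two things are open. How high is the climb to that saddle point? And what does each of the other levels say about the same climb?

Before any energy, the convention: unless something else is named, an energy here is an electronic energy at B3LYP-D3(BJ)/def2-SVP in the gas phase, and a barrier is counted from the minimum at the reactant end of the path. The saddle point and the minima on both sides of it were optimised at that level, and the other two levels are single points on those structures.

For the climb at the geometry's own level, the calculation finds a barrier in electronic energy above the minimum at the reactant end of the path at B3LYP-D3(BJ)/def2-SVP in the gas phase that comes to 87.8 kcal/mol. The products' end of the path comes with a reaction energy of 66.3 kcal/mol in electronic energy between the minima at the two ends of the path at B3LYP-D3(BJ)/def2-SVP in the gas phase.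

Next take the level whose name lacks the dispersion term. Here the single points yield a barrier in electronic energy above the minimum at the reactant end of the path at B3LYP/def2-SVP//B3LYP-D3(BJ)/def2-SVP in the gas phase that comes to 87.6 kcal/mol, beside a reaction energy of 63.8 kcal/mol in electronic energy between the minima at the two ends of the path at B3LYP/def2-SVP//B3LYP-D3(BJ)/def2-SVP in the gas phase. As for the shift, going from B3LYP-D3(BJ)/def2-SVP to B3LYP/def2-SVP//B3LYP-D3(BJ)/def2-SVP, in electronic energy in the gas phase, moves the barrier, counted from the minimum at the reactant end of the path, by 0.2 kcal/mol, which counts as about the same.

The third level has another functional and another basis set in its name. Its single points come to a barrier in electronic energy above the minimum at the reactant end of the path at ωB97M-V/def2-TZVP//B3LYP-D3(BJ)/def2-SVP in the gas phase that comes to 88.2 kcal/mol, and with it a reaction energy of 67.4 kcal/mol in electronic energy between the minima at the two ends of the path at ωB97M-V/def2-TZVP//B3LYP-D3(BJ)/def2-SVP in the gas phase. Set against the geometry's own level, going from B3LYP-D3(BJ)/def2-SVP to ωB97M-V/def2-TZVP//B3LYP-D3(BJ)/def2-SVP, in electronic energy in the gas phase, moves the barrier, counted from the minimum at the reactant end of the path, by 0.4 kcal/mol, which counts as about the same.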